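How high is the barrier for this step, `c1c(/[C:1](=[NH+:9]/c2nc(c3nc([C@@H](O)[C@H](C)O)c(=O)[nH]c3n2C)=O)C)ccc(F)c1.c1c[cH:2][c:7]([nH:3]1)C.c1ccc(OP(=O)(Oc2ccccc2)[O-])cc1>>n1(C)c2[nH]c(=O)c([C@H]([C@H](C)O)O)nc2c(=O)nc1[NH:9][C@:1](c1ccc(cc1)F)(C)[C@H:2]1[C:7](C)=[NH+:3]C=C1.[O-]P(Oc1ccccc1)(Oc1ccccc1)=O`, and how long is the forming bond at the saddle point?

The forecaster thought that the protonated imine would be the electrophile at C1 and that the pyrrole would attack through C2. It reasoned that C1 would be activated by the electron-poor ring system on N9. The para-fluorophenyl group should offer only modest stabilisation of the cation. The forecaster reasoned that C1 would become a quaternary centre beside a new stereocentre at C2, and that this would add cost. It expected attack at this beta carbon to be less favourable than attack at the alpha carbon. It thought the methyl group on C7 would help by stabilising the positive charge developing next to C2. The forecaster assumed that the phosphate would bind to the iminium hydrogen. It reasoned that this strong ion pairing would reduce the electrophilicity of the iminium and leave the reactant stabilised. It argued that shifting positive charge onto the pyrrole ring, away from the phosphate, would cost electrostatic energy. The forecaster concluded with one figure for the free-energy barrier. It expected the forming C1-C2 bond to be slightly tight because the ion-paired electrophile would be tempered.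

Now read the drawing for yourself. In the substrate, C1 carries a methyl group and a para-fluorophenyl ring and is doubly bonded to the positively charged N9. In the pyrrole, C2 is the ring carbon beside C7, and C7 carries the methyl group. In the product, C1-C2 forms and C1-N9 turns into a single bond. In the same drawing, C2-C7 drops to a single bond, C7-N3 rises to a double bond and the positive charge stands on N3.

The drawing shows an addition of an indole or pyrrole to an iminium ion, with a phosphate beside both.

Energies and coordinates stem from the neural network potential OrbMol v2.

From here on, barriers count from the starting minimum, as gas-phase free energy (1 atm, 298 K, low modes after Grimme), where nothing else is named; at the reactant end the molecules form one complex.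

How high is the climb, then? The computation shows a barrier of 14.6 kcal/mol. The blind guess of 16.0 kcal/mol for the barrier turned out 1.4 kcal/mol too high. This step also carries a 4.0 kcal/mol reaction energy, from one end of the path to the other, the products staying together as an ion pair. The path was followed from a single starting conformer.

Next, look at the bonds themselves. For these, the bond orders are Wiberg values, from GFN2-xTB. The computed structure shows C1-C2 with a bond order of 0.29 in the transition structure, beside C1-N9 with a bond order of 1.32. The pyrrole ring contributes C2-C7 with a bond order of 1.27 and C7-N3 with a bond order of 1.39.

That leaves your second question. For the new bond, the computation finds C1-C2 of length 1.58 Å at the product end of the path and a C1-C2 distance of 2.25 Å at the transition state. The forecast of 2.10 Å for C1-C2 ended up 0.15 Å too short. The potential approximates ωB97M-V/def2-TZVPD. The energy of the saddle point was raised by four tenths of a kcal/mol, to agree with DFT on steps of this kind.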